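`[H]/N=C/[C:7](N)([C-:9]=[NH2+:5])[C:8](C)=O`

The bonds to settle are C9-C8, which has to be made, and C8-C7, which has to be broken, in `[H]/N=C/[C:7](N)([C-:9]=[NH2+:5])[C:8](C)=O>>[H]/N=C/[C:7](N)=[C:9](\[C:8](C)=O)[NH2:5]`. The class of this step gathers steps that start from one molecule, drawn from a public data set and recomputed at one level, in each of which, as here, a carbon-carbon bond forms, a carbon-carbon bond breaks, a carbon-carbon single bond becomes a double bond and a carbon-nitrogen double bond becomes a single bond. Membership goes by the changing bonds and by which of them share an atom, not by what else the molecule bears; the largest member has 9 non-hydrogen atoms.

The reactant is one open-chain molecule built around C7, a carbon with four neighbours: an amino nitrogen, the carbon of an imine group with a hydrogen on its nitrogen, the acetyl carbon C8, and C9. C8 bears a methyl group and a doubly bonded oxygen. C9 bears no hydrogen: it is drawn with a formal negative charge, joined to C7 by a single bond and to N5 by a double bond. N5 carries two hydrogens and the formal positive charge, so the drawing has opposite charges on neighbouring atoms and none elsewhere. C9-C8 forms and C8-C7 breaks, which takes the acetyl group from C7 to C9. C9-N5 drops to a single bond and C9-C7 rises to a double bond. At the saddle point C7, C8 and C9 form a three-membered ring, with N5 outside it. The product has no formal charges: C9 bears the acetyl group and an amino group at N5, and C7 bears its amino nitrogen and the imine carbon across the new double bond.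

In this class one molecule passes through the saddle point; its barriers here are measured from the minimum at the reactant end of the path, at B3LYP-D3(BJ)/def2-SVP, on that level's own geometries and harmonic frequencies, the gas ideal at 1 atm, 298.15 K. A free energy of activation holds more than the electronic barrier: the changes in zero-point energy and thermal enthalpy, and the entropy change times minus the temperature. -0.3 kcal/mol: that is the correction of this step, whose barrier is 15.6 kcal/mol in electronic energy and 15.3 kcal/mol in free energy. The class is counted over 114 steps: their median correction is -1.3 kcal/mol, and four in five of them fall between -2.2 kcal/mol and -0.5 kcal/mol; the step told here lies over that range. A margin of 0.9 kcal/mol around the electronic barrier less 1.3 kcal/mol took in at least four in five of these steps: keep it for a further step. What the median correction gives here, 14.3 kcal/mol, misses the computed 15.3 kcal/mol by 1.0 kcal/mol: outside the margin.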